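`C[N:3]1[C:8](=[O:4])[C:7](=O)[CH:2]=[C:9]1c1ccccc1Cl`

A methyl group sits on N3 and a chlorophenyl group on C9 in the reaction `C[N:3]1[C:8](=[O:4])[C:7](=O)[CH:2]=[C:9]1c1ccccc1Cl>>C/[N:3]=[C:9](\c1ccccc1Cl)[CH:2]=[C:7]=O.[C-:8]#[O+:4]`. The chlorine of that aryl group stands on the ring carbon next to the carbon bonded to C9. The step drawn here, read from left to right, is a loss of carbon monoxide from a pyrrole-2,3-dione to an imidoylketene. The reactant holds a five-membered ring of N3, C8, C7, C2 and C9. N3 has three single bonds: to the methyl carbon, to C8 and to C9. C8 bears O4 by a double bond, and its neighbour C7 bears a second carbonyl oxygen, which has no label and stays on C7 throughout the step. The two carbonyl carbons are directly joined by C8-C7. C2 carries one hydrogen and is joined to C9 by a double bond, and C9 also holds the aryl group and N3. All five ring atoms and O4 take part in the bond changes.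

Two bonds break, N3-C8 and C8-C7, and both belong to C8. With both gone, O4 is the one partner of C8, and C8-O4 rises to a triple bond in a separate molecule of carbon monoxide. The five-membered ring is open, and no bond forms between atoms that were apart in the reactant. The four remaining ring atoms make up an open chain running from N3 through C9 and C2 to C7. In this chain N3-C9 rises to a double bond, C2-C9 drops to a single bond and C7-C2 rises to a double bond. N3 now bears the methyl group and a double bond to C9, C9 keeps the aryl group, C2 keeps its hydrogen, and C7 has double bonds to C2 and to its oxygen, the new ketene unit.

Both barriers count from the reactant at its lowest located minimum, at B3LYP-D3(BJ)/def2-SVP, with geometries and harmonic frequencies of that level, as an ideal gas at 298.15 K and 1 atm; in this class one molecule passes through the saddle point. The Gibbs free energy of activation is the electronic barrier plus the changes in zero-point energy and thermal enthalpy, plus the entropy term, which is minus the temperature times the change in entropy. This reaction's barrier: 44.8 kcal/mol in electronic energy, 39.7 kcal/mol in free energy; the correction is -5.1 kcal/mol. One molecule keeps its translation and nearly all its rotation: the entropy term alone comes to -2.4 kcal/mol. Over 176 counted reactions of the class: a median of -4.8 kcal/mol, -5.5 kcal/mol to -4.2 kcal/mol for four in five; here it lies inside that range. A margin of 0.7 kcal/mol around the electronic barrier less 4.8 kcal/mol took in at least four in five of these reactions: keep it for a further reaction. Here: 44.8 kcal/mol less 4.8 kcal/mol leaves 40.0 kcal/mol, against 39.7 kcal/mol computed: 0.3 kcal/mol apart, inside the margin.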